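`C[C:3](=O)[N:2](C)O[CH:5]=[O:4]`

N2-C5, C3-O4 and N2-C3 are the bonds to make and break in `C[C:3](=O)[N:2](C)O[CH:5]=[O:4]>>C[C:3](=O)[O:4][C@@H:5]1O[N:2]1C`. The steps classed with this one are steps that start from one molecule, taken from two public data sets and computed anew; they share one pattern of bonds with it: a carbon-nitrogen bond forms, a carbon-oxygen bond forms, a carbon-nitrogen bond breaks and a carbon-oxygen double bond becomes a single bond. In the steps of one class the same bonds change and the same ones share an atom; the members have at most 9 non-hydrogen atoms.

On the left stands one open-chain molecule, neutral as drawn. Its nitrogen, N2, carries a methyl group, an acetyl group joined through the carbonyl carbon C3, and an oxygen atom. C3 bears its own methyl group and its carbonyl oxygen. The oxygen on N2 is bonded to C5, the carbon of a formyl group, and C5 bears one hydrogen and the doubly bonded O4. N2 and C5 are linked through that one oxygen atom, and the path from C3 to O4 runs through N2, that oxygen and C5.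

In this step N2-C5 forms, C3-O4 forms, N2-C3 breaks and C5-O4 drops to a single bond. At the saddle point the reacting atoms N2, C3, O4 and C5 form a ring of four atoms.

The product is an isomer of the reactant and holds a new three-membered ring of C5, N2 and the oxygen atom. The acetyl group now stands on O4 as an ester, and N2 keeps a methyl group as its one substituent outside the ring. C5 bears a hydrogen and O4, and it is drawn as a single stereocentre.

Measured from the minimum at the reactant end of the path, the two barriers share one level, B3LYP-D3(BJ)/def2-SVP in the gas phase, which also gave geometries and harmonic frequencies; in this class one molecule passes through the saddle point. Zero-point energy is what a molecule's vibrations keep at absolute zero; a barrier takes in its change from starting point to saddle point. This step's barrier goes from 59.3 kcal/mol in electronic energy to 58.0 kcal/mol with zero-point energy: by -1.3 kcal/mol. The class is counted over 104 steps: their median correction is -1.8 kcal/mol, and four in five of them fall between -3.2 kcal/mol and -0.8 kcal/mol; the step told here lies inside that range. A margin of 1.4 kcal/mol around the electronic barrier less 1.8 kcal/mol took in at least four in five of these steps: keep it for a further step. Applied here the rule yields 57.5 kcal/mol, the calculation 58.0 kcal/mol; that leaves 0.5 kcal/mol, which is inside the margin.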